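In `C[N:9](C)[C@H:7](O)[N:1]=[C:3](N)N>>C[N:9](C)[C:3](N)(N)/[N:1]=[CH:7]\O`, N9-C3 forms. C7-N9 breaks. A carbon-nitrogen bond forms, a carbon-nitrogen bond breaks, a carbon-nitrogen single bond becomes a double bond and a carbon-nitrogen double bond becomes a single bond: this pattern the step shares with the other members of its class, steps that start from one molecule, all from a public data set, all recomputed alike. Of a structure only the changing bonds, and which of them have an atom in common, decide on membership; 10 non-hydrogen atoms is the largest member's size. The reactant is a single uncharged molecule in which N1, bearing no hydrogen, links C7 to C3. C7 is a stereocentre with four single bonds: to one hydrogen, a hydroxyl group, N1 and N9. N9 is the nitrogen of a dimethylamino group. C3 is the central carbon of a guanidine unit, with single bonds to two amino groups and a double bond to N1. The dimethylamino group changes carbon, from C7 to C3, across N1. The reacting atoms are N9, C7, N1 and C3, and at the saddle point they form a ring of four atoms. C3-N1 drops to a single bond, and C7-N1 rises to a double bond. The product is also uncharged. C7 is no longer a stereocentre: it bears one hydrogen, the hydroxyl group and the new double bond to N1. C3 now has four single bonds, all to nitrogen: N9, N1 and the two amino nitrogens. Gas phase, electronic energies, barriers from the minimum at the reactant end of the path; the geometries come from B3LYP-D3(BJ)/def2-SVP. From B3LYP-D3(BJ)/def2-SVP to ωB97M-V/def2-TZVP this step's barrier goes from 58.9 kcal/mol to 58.3 kcal/mol: by -0.6 kcal/mol. Of its class 116 steps are computed alike: for them that move has a median of -1.3 kcal/mol, and eight of ten lie between -3.4 kcal/mol and +0.4 kcal/mol: this step lies inside that span. The class's median move, -1.3 kcal/mol, is smaller than the allowance, so it is the allowance that counts; take the barrier at B3LYP-D3(BJ)/def2-SVP of a next step computed alike and add the median of its class; the barrier at ωB97M-V/def2-TZVP should lie within 2.1 kcal/mol of that: eight of ten or more of the counted steps lay inside. Taken as it is, this step's barrier at B3LYP-D3(BJ)/def2-SVP misses the one at ωB97M-V/def2-TZVP by 0.6 kcal/mol; once the median is added the distance is 0.7 kcal/mol (the sum: 57.6 kcal/mol): within the allowance; for this one step adding the median widens the miss. The 116 steps counted include this step.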